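What has to happen to the bonds in `C[C:9]([CH3:6])=[C:4](C)[N-:5][N+:1]#[C:3]c1ccccc1>>C[C:9](=[CH2:6])/[C:4](C)=[N:5]\[N:1]=[CH:3]\c1ccccc1`, and what margin belongs on its computed barrier?

The bond H6-C3 has to be made and the bond H6-C6 has to be broken. As drawn, from left to right, this step is a [1,6] shift of hydrogen from a methyl group, cis to the dipole on the far carbon of the vinyl group, to the nitrile carbon of an N-vinyl nitrile imine, giving an azine. This shift is one of two rival steps of this nitrile imine, and this calculation does not show it to beat the other, ring closure to a 4H-pyrazole.

Start with the reactant. Its chain runs from C9 through C4 to N5, N1 and C3. C9 carries two methyl groups, one of which is C6, with H6 among its three hydrogens, and C9 is double-bonded to C4. C4 carries a third methyl group and N5. N5 bears the formal negative charge and N1 the formal positive charge. N1 is triple-bonded to C3, which carries a phenyl ring and no hydrogen. In the step, H6 passes from C6 to C3. C6-C9 rises to a double bond, and C6 ends as a methylene end. C9-C4 drops to a single bond. C4-N5 rises to a double bond. N1-C3, triple in the reactant, is double in the product. The product carries no formal charge, and its C3 holds the former H6 and the phenyl ring.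

Barriers are heights above the reactant at its lowest located minimum; the geometries are those optimised in the gas phase, and a solvent model enters by single-point energies on them; the barriers told here are electronic energies, all at B3LYP-D3(BJ)/def2-SVP. This step has a barrier of 22.9 kcal/mol in the gas phase and one of 22.4 kcal/mol in a conductor-like polarizable continuum model of acetonitrile; the shift with the change of medium is -0.5 kcal/mol. In the class as counted, 99 steps, eight of ten shifts lie from -1.1 kcal/mol to -0.3 kcal/mol, around a median of -0.7 kcal/mol; this step is one of the counted; it lies within that span. If a further step of this class is in question, the barrier in the conductor-like model of acetonitrile is estimated as the one in the gas phase less 0.7 kcal/mol; the margin that goes with the estimate is 0.4 kcal/mol, the span's greatest distance from the median; no error of a continuum model is in that margin, only the spread of the shift; with 0.4 kcal/mol of margin on 0.7 kcal/mol, eight cases of ten share the sign of the shift, while its size runs from -1.1 kcal/mol to -0.3 kcal/mol: which way is settled, how far is not. Taking this step as the case, 22.9 kcal/mol less 0.7 kcal/mol is 22.2 kcal/mol, and the calculation in the conductor-like model of acetonitrile has 22.4 kcal/mol; the gap, 0.2 kcal/mol, lies inside the margin; with nothing taken off the gap would be 0.5 kcal/mol.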